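In `C[C:7](C/[CH:5]=[CH:2]\C)=[C:9]=O>>C[C:7]12C[CH:5]1[CH:2](C)[C:9]2=O`, C7 bears a methyl group and a methylene carbon, C5 bears that same methylene carbon and a hydrogen, C2 bears a methyl group and a hydrogen, and C9 bears the oxygen. Two carbon-carbon bonds form and two carbon-carbon double bonds become single bonds: this pattern the step shares with the other members of its class, steps that start from one molecule, all from a public data set, all recomputed alike. For the class it counts which bonds change and which of them share an atom, nothing else in the molecule; no member has more than 9 non-hydrogen atoms.

What kind of molecule is the reactant? It is a ketene, with C7 double-bonded to C9 and C9 double-bonded to the oxygen. Its other carbon-carbon double bond, C5-C2, is cis as drawn: the methyl group on C2 and the methylene carbon on C5 stand on the same side. One methylene carbon stands between the two carbon-carbon double bonds.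

Which bonds change? C7-C5 forms and C2-C9 forms. C7-C9 drops to a single bond, and C5-C2 drops to a single bond. At the saddle point, C7, C5, C2 and C9 form a ring of four atoms.

What is new in the product? The product `C[CH:2]1[C:9](=O)[C:7]2(C)C[CH:5]12` holds a cyclobutanone ring and a cyclopropane ring of C7, C5 and the methylene carbon, and the two rings share C7-C5. C7 is now bonded to four carbons. C5 and C2 each bear three carbons and a hydrogen. C9 is a ketone carbon between C7 and C2.

Barriers from the minimum at the reactant end of the path, in electronic energy, in the gas phase, on geometries optimised at B3LYP-D3(BJ)/def2-SVP. This step's barrier is 27.9 kcal/mol at B3LYP/def2-SVP and 27.4 kcal/mol at B3LYP-D3(BJ)/def2-SVP: it moves by -0.5 kcal/mol. Over 53 steps of the class, computed alike, that change has a median of -0.3 kcal/mol; its middle eight tenths run from -1.6 kcal/mol to +0.1 kcal/mol: this step lies inside that span. In the median the class hardly moves, by -0.3 kcal/mol: what matters is the allowance; what carries over to a next step computed alike is the barrier at B3LYP/def2-SVP plus the class's median, with an allowance of 1.3 kcal/mol, as an estimate of the barrier at B3LYP-D3(BJ)/def2-SVP: it held in eight of ten or more of these steps. If nothing is added, this step's barrier at B3LYP/def2-SVP is 0.5 kcal/mol off the one at B3LYP-D3(BJ)/def2-SVP; with the median added the sum reads 27.6 kcal/mol and misses by 0.2 kcal/mol: within the allowance. The 53 steps counted include this step.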